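In `Clc1ccc([C:1]#[N+:8][S-:3])cc1.CC[C:5]#[CH:6]>>CC[c:5]1[c:1](-c2ccc(Cl)cc2)[n:8][s:3][cH:6]1`, the bonds to be made are C1-C5 and S3-C6, and no pair of bonded atoms comes apart. As drawn, from left to right, this step is a 1,3-dipolar cycloaddition of a nitrile sulfide to an alkyne. The molecule `[S-:3][N+:8]#[C:1]c1ccc(Cl)cc1` is a chain of three atoms, C1, N8 and S3, with a triple bond between C1 and N8, a formal positive charge on N8 and a formal negative charge on S3. C1 carries a phenyl ring, and that ring bears a chlorine atom para to C1; N8 and S3 carry no further substituent. The molecule `[CH:6]#[C:5]CC` is a terminal alkyne: C5 and C6 share the triple bond, C5 carries an ethyl group and C6 carries a hydrogen atom. The product `CC[c:5]1[cH:6][s:3][n:8][c:1]1-c1ccc(Cl)cc1` is a five-membered ring of C1, N8, S3, C6 and C5, an isothiazole. C1-C5 joins the carbon bearing the aryl group to the carbon bearing the ethyl group, which places those two substituents on neighbouring ring carbons. S3-C6 joins sulfur to the carbon bearing hydrogen. C1-N8 and C5-C6, each drawn triple on the reactant side, are no longer triple in the ring, and the formal charges on N8 and S3 are gone. All energies are electronic energies in the gas phase; by reaction energy is meant the difference between the separate, relaxed molecules of the two sides; one set of geometries, optimised at B3LYP-D3(BJ)/def2-SVP, serves both levels. The reaction energy of this step is -68.7 kcal/mol at B3LYP/def2-SVP, -77.6 kcal/mol at B3LYP-D3(BJ)/def2-SVP; the shift is -8.9 kcal/mol. Among the 396 steps counted for this class, shifts run from -10.6 kcal/mol to -7.0 kcal/mol in eight cases of ten, with a median of -8.8 kcal/mol; this step, one of those counted, lies inside that span. For a further step in this class, the estimate of the reaction energy at B3LYP-D3(BJ)/def2-SVP is the value at B3LYP/def2-SVP less 8.8 kcal/mol, allowing 1.8 kcal/mol, that span's farthest reach from its median; the margin is on the shift between the two levels alone, not on how accurate either level is. Applied to this step, the rule turns -68.7 kcal/mol into -77.5 kcal/mol (less 8.8 kcal/mol); the calculation at B3LYP-D3(BJ)/def2-SVP has -77.6 kcal/mol, 0.1 kcal/mol away, inside the margin.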